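How high is the barrier of this step? Start with the drawing, and we will climb to the answer together. `[Pd+:4]([c:1]1c(C(=O)N2CCN(C3CCCC3)C(=O)C2)nc2sc(C)cn12)(<-[OH:6][B-:2](O)(O)[c:5]1sccc1)<-[P:3](C(C)(C)C)(C)C(C)(C)C>>[Pd:4]([c:1]1n2c(sc(c2)C)nc1C(N1CCN(C2CCCC2)C(C1)=O)=O)([c:5]1cccs1)(<-[OH:6][B:2](O)O)<-[P:3](C(C)(C)C)(C)C(C)(C)C` Behind geometries and energies stands the neural network potential OrbMol v2. Now read the structure with me, one atom at a time. What sits on palladium? Pd4 holds C1 of a fused imidazothiazole ring system, and that ring system bears a methyl group on its sulfur ring and an amide side chain on its other ring. The amide leads to a piperazinone with a cyclopentyl group on its far nitrogen. Pd4 also holds O6, which gives both of its electrons to the metal. Pd4 carries di-tert-butylmethylphosphine through P3. What sits on boron? B2 carries O6, two hydroxyl groups and a thienyl ring through C5. You will also see a plus charge on Pd4 and a minus charge on B2 in the start, and the end carries neither. Which group moves? The thienyl ring. In kind, the step is a transmetalation from boron to palladium. The bond Pd4-C5 is completed, and C5-B2 is lost. Where is C5 before the step begins? The drawing leaves it out, but C5 bridges B2 and Pd4 from the start. How do the partners stand around Pd4? At the top of the barrier C5 stands opposite P3, and O6 opposite C1. The angle P3-Pd4-C5 is 177° at the top of the barrier and 175° in the final form. In the starting form the angle C1-Pd4-C5 is 107°, at the top of the barrier 93°, in the final form 84°. What happens along the bonds you are watching? Pd4-C5 passes from 2.40 Å in the starting form to 2.15 Å at the top of the barrier and to 2.03 Å in the final form. C5-B2 is 1.65 Å in the starting form and 1.92 Å at the top of the barrier. B2-O6 measures 1.49 Å at the top of the barrier, against 1.55 Å in the starting form and 1.40 Å in the final form. And what of the shape at boron itself? In the starting form the total of the angles between the oxygens at B2 is 330°, at the top of the barrier 339°, in the final form 360°. The potential stands in for ωB97M-V/def2-TZVPD. Now, how high is the climb? Barriers count from the starting form, as gas-phase electronic energy, unless noted. The step crosses a saddle point 8.2 kcal/mol above the start in electronic energy, with 7.9 kcal/mol as the free energy of activation at 298 K (Grimme's treatment of low modes). One starting conformer stands behind the barrier. The final form faces a return barrier of 17.3 kcal/mol in electronic energy. Where does the step end up overall? The second minimum sits 9.1 kcal/mol below the first in electronic energy. In free energy at 298 K, the end minus the start is -10.0 kcal/mol. The remaining steps of the cycle were not computed.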